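At the reactant end nothing has yet changed, and two molecules lie side by side. One is `c1ccc([CH:4]=[N+:1]=[N-:9])cc1`, in which the carbon C4 bears a phenyl ring and a hydrogen and is drawn with a double bond to N1; N1 carries the formal positive charge and N9, at the end of the chain, the formal negative one. The other is `C[C:2]1=[CH:3]C(=O)OC1=O`, a cyclic anhydride with five ring atoms whose ring holds the double bond between C2 and C3. C2 bears a methyl group and C3 a hydrogen.

What must happen to reach the product `C[C@:2]12C(=O)OC(=O)[C@H:3]1[C@H:4](c1ccccc1)[N:1]=[N:9]2`? C4-C3 forms and N9-C2 forms. C4-N1 drops to a single bond, and C3-C2 drops to a single bond as well. The chain C4, N1, N9 and the pair C2, C3 end up as a new ring fused to the anhydride, and the reacting atoms form a ring of five atoms at the transition state.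

Three things are open. Where on the path does the transition state lie? How high is it? And do the bond changes come in one go, or is there a pause between them?

To follow bonds that are neither absent nor complete a measure is needed: charges are IAO charges and bond orders are Wiberg bond orders in the IAO basis. The energies need a convention too: unless something else is named, an energy here is an electronic energy at B3LYP-D3(BJ)/def2-SVP in the gas phase, and a barrier is counted from the complex of the two partners.

The place to look is the top of the energy profile, and there the two gaps that have to close, from C4 to C3 and from N9 to C2. In the calculation, 44% into the stretch of the path in which the bonds change, the electronic energy at B3LYP-D3(BJ)/def2-SVP in the gas phase stands at 16.3 kcal/mol above the complex of the two partners; C4-C3 is 2.14 Å long (bond order 0.39), N9-C2 is 2.25 Å long (0.30). This is the saddle point itself: the transition state comes at 44% of the stretch of the path in which the bonds change. As for its character, judged by how far the bond changes have come, the transition state is early.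

How high is that, taken as a barrier? The optimised structures yield a barrier of 16.3 kcal/mol in electronic energy above the complex of the two partners at B3LYP-D3(BJ)/def2-SVP in the gas phase. A single-point energy on the same geometries gives a barrier of 17.3 kcal/mol in electronic energy above the complex of the two partners at ωB97M-V/def2-TZVP//B3LYP-D3(BJ)/def2-SVP in the gas phase.

How does each new bond proceed through its own change? For the carbon-carbon bond, C4-C3 reaches half of its change at 49% of the stretch of the path in which the bonds change. For the nitrogen-carbon bond, N9-C2 reaches half of its change at 58% of that stretch.

Is there any pause on the way, a stretch in which one set of bonds has finished and another waits? On this point the computed path is plain: along the path the bonds change in one stage.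

What remains is the product end. There the thing to look at is again the pair of new bonds, now as members of the closed ring, along with the energy relative to where the two molecules began. Near the end of the computed path, 97% into the stretch of the path in which the bonds change, the electronic energy at B3LYP-D3(BJ)/def2-SVP in the gas phase stands at 9.0 kcal/mol below the complex of the two partners; C4-C3 is 1.59 Å long (bond order 0.92), N9-C2 is 1.67 Å long (0.83).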